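A: Here is the step as drawn: `CC(=O)OC[S@:2](=O)[O:4][CH2:3][CH:5]=[C:9](C)C>>CC(=O)OC[S:2](=O)(=[O:4])[C:9](C)(C)[CH:5]=[CH2:3]`. S2 carries a doubly bonded oxygen, the bridging O4 and a methylene group that bears an acetoxy group. O4 links S2 to the methylene carbon C3. C3 is joined to C5, and C5 is double-bonded to C9, which carries two methyl groups.

B: And on the right-hand side?

A: S2 now holds C9 directly, and the two methyl groups stay on that carbon. C9-S2 forms and C3-O4 breaks. C5-C3 rises to a double bond, O4-S2 rises to a double bond, and C9-C5 drops to a single bond.

A: The step drawn here, read from left to right, is a [2,3] rearrangement of an allyl sulfinate to an allyl sulfone.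

B: How high is the saddle point between these two ends? What does each kind of energy make of it, and from where is it counted?

A: Energies are given in electronic energy at ωB97M-V/def2-TZVP//B3LYP-D3(BJ)/def2-SVP in the gas phase and a barrier is counted from the reactant at its lowest located minimum, unless something else is named. For the bare electronic energy, the calculation finds a barrier that comes to 31.2 kcal/mol in electronic energy above the reactant at its lowest located minimum at ωB97M-V/def2-TZVP//B3LYP-D3(BJ)/def2-SVP in the gas phase.

B: What happens once the zero-point term comes in?

A: The step then has a barrier that comes to 29.5 kcal/mol in electronic energy with zero-point energy above the reactant at its lowest located minimum at ωB97M-V/def2-TZVP//B3LYP-D3(BJ)/def2-SVP in the gas phase.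

B: And the enthalpy?

A: Here the step shows a barrier that comes to 29.5 kcal/mol in enthalpy above the reactant at its lowest located minimum at ωB97M-V/def2-TZVP//B3LYP-D3(BJ)/def2-SVP in the gas phase.

B: The free energy of activation is the free-energy difference between the saddle point and the reactant. Where does that one stand?

A: The harmonic treatment brings a barrier that comes to 29.6 kcal/mol in free energy (harmonic, 1 atm) above the reactant at its lowest located minimum at ωB97M-V/def2-TZVP//B3LYP-D3(BJ)/def2-SVP in the gas phase.

B: What does the correction look like on its own?

A: Going from electronic energy to free energy (harmonic, 1 atm) at B3LYP-D3(BJ)/def2-SVP in the gas phase lowers the barrier, counted from the reactant at its lowest located minimum, by 1.6 kcal/mol.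

B: Does the standard state move the number?

A: With the other standard state, the step has a barrier that comes to 29.6 kcal/mol in free energy (harmonic, 1 M) above the reactant at its lowest located minimum at ωB97M-V/def2-TZVP//B3LYP-D3(BJ)/def2-SVP in the gas phase.

B: And the treatment of the low modes?

A: The Grimme treatment brings a barrier that comes to 29.6 kcal/mol in free energy (low modes after Grimme, 1 atm) above the reactant at its lowest located minimum at ωB97M-V/def2-TZVP//B3LYP-D3(BJ)/def2-SVP in the gas phase. Its partner at the other standard state is a barrier that comes to 29.6 kcal/mol in free energy (low modes after Grimme, 1 M) above the reactant at its lowest located minimum at ωB97M-V/def2-TZVP//B3LYP-D3(BJ)/def2-SVP in the gas phase.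

B: All of these share one zero. Is there another place to start the count?

A: The path has a starting point of its own. Back in electronic energy, that zero carries a barrier that comes to 29.2 kcal/mol in electronic energy above the minimum at the reactant end of the path at ωB97M-V/def2-TZVP//B3LYP-D3(BJ)/def2-SVP in the gas phase.

B: Where does the step lead?

A: The step has a reaction energy that comes to 4.5 kcal/mol in electronic energy between the minima at the two ends of the path at B3LYP-D3(BJ)/def2-SVP in the gas phase. The step also has a reaction energy that comes to -8.1 kcal/mol in electronic energy between the minima at the two ends of the path at ωB97M-V/def2-TZVP//B3LYP-D3(BJ)/def2-SVP in the gas phase.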